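What has to be made and what has to be lost in `CC[C:4]#[N+:8][CH2-:9].C1CO[CH:3]=[CH:7]C1>>CC[C:4]1=[N:8][CH2:9][C@H:7]2CCCO[C@@H:3]12`? Two new bonds are needed, C4-C3 and C9-C7. No bond is drawn as breaking, C3-C7 drops to a single bond, and C4-N8 drops from a triple to a double bond. As drawn, from left to right, this step is a 1,3-dipolar cycloaddition of a nitrile ylide to an alkene.

Read the labels with care. C3 carries the ring oxygen and C7 is its alkene neighbour, while C4 carries the ethyl group and C9 is the methylene end of the other molecule. C4 is joined to C9 through N8, so a ring closes once both new bonds stand. The product has a five-membered ring with one nitrogen, fused to the six-membered ring with the oxygen.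

The saddle point and the minima on both sides were optimised at B3LYP-D3(BJ)/def2-SVP, and every other level is a single point on those geometries. What has to be known now? How high is this barrier, and how far does that figure differ from level to level? What does the whole step release at each level? What follows is electronic energy at B3LYP-D3(BJ)/def2-SVP in the gas phase, with each barrier counted from the separated molecules, wherever nothing else is named.

Begin with the differences. What happens when only the basis set is changed? In electronic energy in the gas phase, the change from B3LYP-D3(BJ)/def2-SVP to B3LYP-D3(BJ)/def2-TZVP//B3LYP-D3(BJ)/def2-SVP raises the barrier, counted from the separated molecules, by 2.5 kcal/mol. And when the functional is changed and the basis set kept? In electronic energy in the gas phase, the change from B3LYP-D3(BJ)/def2-SVP to ωB97X-D/def2-SVP//B3LYP-D3(BJ)/def2-SVP raises the barrier, counted from the separated molecules, by 2.4 kcal/mol. What if the functional and the basis set are both changed? In electronic energy in the gas phase, the change from B3LYP-D3(BJ)/def2-SVP to ωB97X-D/6-311+G(d,p)//B3LYP-D3(BJ)/def2-SVP raises the barrier, counted from the separated molecules, by 3.6 kcal/mol. One more pairing of functional and basis set remains to be tested. In electronic energy in the gas phase, the change from B3LYP-D3(BJ)/def2-SVP to ωB97M-V/def2-TZVP//B3LYP-D3(BJ)/def2-SVP raises the barrier, counted from the separated molecules, by 3.5 kcal/mol.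

A difference is only part of the answer, and a sceptic also asks for the barriers themselves. The series opens with an 8.5 kcal/mol barrier above the separated molecules, in electronic energy at B3LYP-D3(BJ)/def2-SVP in the gas phase. Next stands an 11.0 kcal/mol barrier above the separated molecules, in electronic energy at B3LYP-D3(BJ)/def2-TZVP//B3LYP-D3(BJ)/def2-SVP in the gas phase. Then comes a 10.9 kcal/mol barrier above the separated molecules, in electronic energy at ωB97X-D/def2-SVP//B3LYP-D3(BJ)/def2-SVP in the gas phase. The fourth entry is a 12.1 kcal/mol barrier above the separated molecules, in electronic energy at ωB97X-D/6-311+G(d,p)//B3LYP-D3(BJ)/def2-SVP in the gas phase. The calculation closes the series with a 12.0 kcal/mol barrier above the separated molecules, in electronic energy at ωB97M-V/def2-TZVP//B3LYP-D3(BJ)/def2-SVP in the gas phase.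

That leaves the two ends of the step, taken in the same order of levels. The opening entry is a -66.6 kcal/mol reaction energy between the separate, relaxed molecules of the two sides, in electronic energy at B3LYP-D3(BJ)/def2-SVP in the gas phase. Next stands a -61.3 kcal/mol reaction energy between the separate, relaxed molecules of the two sides, in electronic energy at B3LYP-D3(BJ)/def2-TZVP//B3LYP-D3(BJ)/def2-SVP in the gas phase. Then comes a -76.0 kcal/mol reaction energy between the separate, relaxed molecules of the two sides, in electronic energy at ωB97X-D/def2-SVP//B3LYP-D3(BJ)/def2-SVP in the gas phase. The fourth entry is a -73.7 kcal/mol reaction energy between the separate, relaxed molecules of the two sides, in electronic energy at ωB97X-D/6-311+G(d,p)//B3LYP-D3(BJ)/def2-SVP in the gas phase. The series ends with a -73.5 kcal/mol reaction energy between the separate, relaxed molecules of the two sides, in electronic energy at ωB97M-V/def2-TZVP//B3LYP-D3(BJ)/def2-SVP in the gas phase.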